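The forecaster thought at once of an unassisted fragmentation of the saturated part of a six-membered ring. The ring is `C1=NCCCO1`, written with labels as `C1=NC[CH2:6][CH2:8][O:9]1`, and the open chain that leaves it is `C(=N/C[CH3:6])/[O+:9]=[CH-:8]`. As drawn, C6-C8 breaks, C8-H8 breaks and C6-H8 forms. C6 thereby becomes the methyl end of an ethyl group on nitrogen. C8 stays attached to O9 alone, with a formal negative charge on the carbon and a formal positive charge on the oxygen. The three reacting atoms C6, C8 and H8 form a three-membered ring at the saddle point.

The forecaster reasoned that nothing in the substituents would help this change. To the forecaster, C6 was a plain methylene carbon with no ability to leave, and C8 was thought to be an ordinary methylene carbon next to oxygen. The forecaster held that the imidate carbon and nitrogen across the ring could not steady the charges that develop. It reasoned that the hydrogen would have to cross the very bond that is being cleaved, with no base to take it up and no acid to assist. The forecaster expected the product to be a costly charge-separated species in the gas phase. On that ground the forecaster expected a transition state close to the product in character. The forecaster argued that the barrier should approach the strength of a carbon-carbon single bond. For the geometry, the forecaster expected the hydrogen to lie closer to C6 than to C8. The new bond to C6 should then be stretched only a little beyond a normal carbon-hydrogen distance, while the bond to C8 should be clearly elongated.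

The calculation can now be set beside this reasoning, geometry first. In the ring the calculation gives a C8-H8 distance of 1.10 Å at the reactant end of the path and a C6-C8 distance of 1.52 Å. The saddle point located for the step has lengths of 1.29 Å for C6-H8 and 1.29 Å for C8-H8 and 2.25 Å for C6-C8 at the transition state. For the two contacts of the migrating hydrogen, C6-H8 at the transition state, 1.29 Å, and C8-H8, 1.29 Å, are about the same. As for the course of the path, the path runs in one stage.

Distances alone leave open how far each bond has changed, and a second measure is needed: by bond order is meant the Wiberg bond order in the IAO basis, by charge the IAO charge, at B3LYP-D3(BJ)/def2-SVP. By this measure, C6-H8 has made 47% of its change in bond order at the transition state, and C8-H8 has made 49% of its change in bond order. For the carbon-carbon bond, C6-C8 has made 55% of its change in bond order. The calculation summarises these three as follows: on average the three forming and breaking bonds stand at 50% of their change in bond order. For the bond from this carbon to the oxygen, the calculation gives a bond order of 1.16 for C8-O9. The charges speak to the polarity that the forecaster had in mind. On the carbon that keeps the oxygen as its neighbour the calculation finds a charge of -0.04 e on C8 at the reactant end of the path and a charge of -0.17 e on C8 at the transition state. The migrating hydrogen carries a charge of 0.19 e on H8.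

The question of height remains. On conventions, what follows is electronic energy at ωB97M-V/def2-TZVP on geometries from B3LYP-D3(BJ)/def2-SVP in the gas phase wherever nothing else is named, with each barrier counted from the minimum at the reactant end of the path. The calculation gives a barrier of 94.5 kcal/mol in electronic energy above the minimum at the reactant end of the path at ωB97M-V/def2-TZVP//B3LYP-D3(BJ)/def2-SVP in the gas phase. The open chain lies at a reaction energy of 82.5 kcal/mol in electronic energy between the minima at the two ends of the path at ωB97M-V/def2-TZVP//B3LYP-D3(BJ)/def2-SVP in the gas phase. What the choice of functional does to the height can be read from single points on the same structure: on this one geometry the barrier in electronic energy above the minimum at the reactant end of the path in the gas phase comes to 92.1 kcal/mol at B3LYP-D3(BJ)/def2-SVP, 95.0 kcal/mol at M06-2X/def2-TZVP and 94.5 kcal/mol at ωB97M-V/def2-TZVP.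

The guesses can then be taken one at a time. On the height of the step, the blind forecast of 88.0 kcal/mol for the barrier in electronic energy above the minimum at the reactant end of the path at ωB97M-V/def2-TZVP//B3LYP-D3(BJ)/def2-SVP in the gas phase came out 6.5 kcal/mol too low. On the character of the saddle point, the blind forecast that the transition state would be late does not hold: the transition state is central. On the bond being made to the hydrogen, the blind forecast of 1.30 Å for C6-H8 at the transition state came out 0.01 Å too long, which counts as a hit. On the bond that the hydrogen leaves, the forecast of 1.45 Å for C8-H8 came out 0.16 Å too long.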